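The reaction as drawn is `c1c[c:9](C2CCC2)[cH:5][cH:4][c:11]1[O:6][CH2:1][CH:8]=[CH2:7]>>C1=C[C:9](C2CCC2)=[CH:5][C@@H:4]([CH2:7][CH:8]=[CH2:1])[C:11]1=[O:6]`. The reactant `[CH2:7]=[CH:8][CH2:1][O:6][c:11]1[cH:13][cH:10][c:9](C2CCC2)[cH:5][cH:4]1` carries two groups on its benzene ring. The allyl group hangs on O6, which sits on the ring carbon C11, and its chain runs from the methylene carbon C1 through C8 to the terminal methylene carbon C7. The cyclobutyl group sits on C9, the ring atom opposite C11. Next to C11 stands C4, a ring carbon that bears only hydrogen, and C5, another such carbon, links C4 to C9. The cyclobutyl group therefore stands on neither of the ring atoms that react, and one ring atom lies between it and C4.

Across the arrow, O6-C1 breaks and C4-C7 forms in the same step, so the allyl group ends up on C4 with its chain reversed: C7 is now the carbon bound to the ring, and C1 is the terminal methylene carbon. C1-C8 rises to a double bond and C8-C7 drops to a single bond. C11-O6 rises to a double bond and C4-C11 drops to a single bond, which leaves a ketone at C11 and a new stereocentre at C4. C4-C5 drops to a single bond and C5-C9 rises to a double bond.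

Both paths make and break the same bonds, so they go by name and not by connectivity. C4, C11, O6, C1, C8 and C7 form the ring in which the bonds change, six atoms in all. At the saddle point they lie roughly as in the boat form of cyclohexane on the one path and roughly as in its chair form on the other. The boat path leads to `[CH2:1]=[CH:8][CH2:7][C@@H:4]1[CH:5]=[C:9](C2CCC2)C=C[C:11]1=[O:6]` and the chair path to `[CH2:1]=[CH:8][CH2:7][C@H:4]1[CH:5]=[C:9](C2CCC2)[CH:10]=[CH:13][C:11]1=[O:6]`, each drawn with an arbitrary configuration at C4. These are mirror images, and since the reactant is achiral, each path gives both.

The forecaster reasoned that the cyclobutyl group would matter little to the difference between the two shapes. The forecaster thought that the unsubstituted allyl chain would offer nothing to amplify that difference. The forecaster reasoned that the flat ring would compress the distinction between chair and boat. The forecaster reasoned that a chair would keep the two developing pi systems staggered and would spare the allyl carbons the eclipsing with the ring carbons that a boat would force. The forecaster expected that the chair path would have the lower barrier. The forecaster guessed a size for the gap between the two barriers.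

What follows is electronic energy at ωB97M-V/def2-TZVP on geometries from B3LYP-D3(BJ)/def2-SVP in the gas phase, with each barrier counted from the reactant at its lowest located minimum, wherever nothing else is named. The blind forecast that the chair path would have the lower barrier holds: the barrier in electronic energy above the reactant at its lowest located minimum at ωB97M-V/def2-TZVP//B3LYP-D3(BJ)/def2-SVP in the gas phase on the chair path, 40.7 kcal/mol, is lower than that on the boat path, 44.9 kcal/mol. As for the separation, the blind forecast of 3.0 kcal/mol for the gap by which the chair path would lie below the other, both barriers taken in electronic energy above the reactant at its lowest located minimum at ωB97M-V/def2-TZVP//B3LYP-D3(BJ)/def2-SVP in the gas phase, came out 1.2 kcal/mol too small, which counts as a hit.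

With both barriers in place, the chair path is favoured over the boat path, of the paths computed. Counted as a difference, the barrier in electronic energy above the reactant at its lowest located minimum at ωB97M-V/def2-TZVP//B3LYP-D3(BJ)/def2-SVP in the gas phase of the chair path lies 4.2 kcal/mol below that of the boat path. At the product end of the two paths, the reaction energy in electronic energy between the reactant and the product, each at its lowest located minimum at ωB97M-V/def2-TZVP//B3LYP-D3(BJ)/def2-SVP in the gas phase on the boat path, 8.1 kcal/mol, and that on the chair path, 8.1 kcal/mol, are about the same.

The next question is what the two saddle points look like. On their place along the path, the transition state is central in both paths. Bond by bond, C4-C7 at the boat transition state, 2.28 Å, is longer than that bond at the chair transition state, 2.20 Å, and O6-C1 at the boat transition state, 2.21 Å, is longer than that bond at the chair transition state, 2.14 Å.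

Bond orders enter here, and bond orders are Wiberg bond orders in the IAO basis, at B3LYP-D3(BJ)/def2-SVP. On the boat path, the two forming and breaking bonds have made 55% of their change in bond order on average at the boat transition state, and at the boat transition state, O6-C1 is further along than C4-C7. On the chair path, the two forming and breaking bonds have made 55% of their change in bond order on average at the chair transition state, and at the chair transition state, O6-C1 is further along than C4-C7. Set side by side, the mean share of their change in bond order that the two forming and breaking bonds have made at the boat transition state, 55%, and that at the chair transition state, 55%, are about the same. For the balance between the two bonds, the synchronicity at the boat transition state, 0.65, is smaller than that at the chair transition state, 0.72.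

For the energies from the level of the geometry optimisation, the barrier in electronic energy above the reactant at its lowest located minimum at B3LYP-D3(BJ)/def2-SVP in the gas phase on the chair path, 34.7 kcal/mol, is lower than that on the boat path, 37.8 kcal/mol.

Does the barrier go along with the O6-C1 distance at the transition state?

In this pair the lower barrier in electronic energy above the reactant at its lowest located minimum at ωB97M-V/def2-TZVP//B3LYP-D3(BJ)/def2-SVP in the gas phase goes with the shorter O6-C1 distance at the transition state.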